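In `C[C:3](=O)[O:1]/[C:8](C)=[N:7]/C1OCCO1>>C[C:3](=O)[N:7](C1OCCO1)[C:8](C)=[O:1]`, one bond has to be made and one has to be broken. N7-C3 forms. O1-C3 breaks. The step drawn here, read from left to right, is a Mumm rearrangement. The reactant is a single molecule and the product is an isomer of it: the same atoms, joined differently. Start at the left of the drawing. C3 is the carbonyl carbon of an acetyl group: it bears a methyl group and a doubly bonded oxygen, and its third bond goes to O1. O1 is a bridging oxygen, singly bonded to C3 on one side and to C8 on the other. C8 bears a methyl group of its own and is doubly bonded to N7. N7 carries one further substituent, the same on both sides of the arrow: a five-membered ring of three carbons and two oxygens, attached to N7 through the ring carbon that stands between the two oxygens. The drawn bonds of that ring stay as they are. C3 and N7 are already joined through the short chain of O1 and C8, and both ends of the new bond lie in the one molecule. The acetyl group leaves O1 as O1-C3 breaks, and it takes up its new place on nitrogen as N7-C3 forms. In the same step C8-O1 rises to a double bond and C8-N7 drops to a single bond. New in the product is the N7-C3 bond: N7 now bears two acetyl groups and the ring, and O1 is the carbonyl oxygen of C8. Electronic energies in the gas phase, barriers from the reactant at its lowest located minimum; both levels on geometries from B3LYP-D3(BJ)/def2-SVP. -2.7 kcal/mol: by so much this step's barrier moves from M06-2X/def2-TZVP, 21.0 kcal/mol, to ωB97M-V/def2-TZVP, 18.3 kcal/mol. The 51 steps of its class computed alike show -2.5 kcal/mol in the median for that change, eight of ten between -2.9 kcal/mol and -2.1 kcal/mol: this step lies inside that span. In eight of ten or more of these steps the class's median, added to the barrier at M06-2X/def2-TZVP, gave the barrier at ωB97M-V/def2-TZVP to within 0.4 kcal/mol: on a next step of the class computed alike allow for that much. For this step the sum is 18.5 kcal/mol and the barrier at ωB97M-V/def2-TZVP 18.3 kcal/mol: 0.2 kcal/mol apart, within the allowance; without the median added the miss is 2.7 kcal/mol; this step is one of the 51 steps counted.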